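In `CC(C)(C)[CH:1]=[C:3]=O.FC=[C:9]=[O:7]>>CC(C)(C)[C@@H:1]1[C:3](=O)[O:7]/[C:9]1=C\F`, two bonds have to be made, C1-C9 and C3-O7, and none has to be broken outright. As drawn, from left to right, this step is a [2+2] cycloaddition of two ketenes to a 4-alkylidene beta-lactone (the diketene type). The left side holds two separate ketenes. In `CC(C)(C)[CH:1]=[C:3]=O`, C1 carries a hydrogen and a tert-butyl group and is double-bonded to C3, the central ketene carbon, which is double-bonded in turn to its own oxygen. In `FC=[C:9]=[O:7]`, the central carbon C9 is double-bonded to O7 on one side and on the other to an unlabelled carbon that bears a hydrogen and a fluorine atom. The right side holds one molecule, `CC(C)(C)[C@@H:1]1[C:3](=O)[O:7]/[C:9]1=C\F`, with a four-membered ring made of C1, C3, O7 and C9. C1-C3 drops to a single bond, and C9-O7 drops to a single bond. C1 is the one stereocentre of the product, with hydrogen, the tert-butyl group, C3 and C9 as its four neighbours. C3 is the carbonyl carbon of a cyclic ester, with O7 as its ring oxygen. C9 carries the exocyclic double bond to the fluorine-bearing carbon, drawn with a fixed geometry about that bond. A reaction energy is the difference between the separate, relaxed molecules of the two sides; all energies are electronic energies in the gas phase; both levels are run on one set of geometries, from B3LYP-D3(BJ)/def2-SVP. From M06-2X/def2-TZVP to ωB97M-V/def2-TZVP this step's reaction energy goes from -41.4 kcal/mol to -42.8 kcal/mol; that is a shift of -1.4 kcal/mol. For this class (134 counted steps), the same change of level shifts the reaction energy by -1.9 kcal/mol in the median, by -2.5 kcal/mol to -1.3 kcal/mol in eight of ten; this step is not among those counted; it lies inside that span. With a further step of this class in hand, take 1.9 kcal/mol off the value at M06-2X/def2-TZVP, and the result estimates that step's reaction energy at ωB97M-V/def2-TZVP, allowing 0.6 kcal/mol, that span's farthest reach from its median; what the margin covers is the shift's spread among the counted steps, not the error of either level. Applied to this step, the rule turns -41.4 kcal/mol into -43.3 kcal/mol (less 1.9 kcal/mol); the calculation at ωB97M-V/def2-TZVP has -42.8 kcal/mol; the two values lie 0.5 kcal/mol apart, inside the margin.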